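`CC(C)[C:7](=O)[O:3]/[CH:2]=[CH:5]\[C:9](C)=[O:6]>>CC(C)[C:7](=O)[O:6]/[C:9](C)=[CH:5]\[CH:2]=[O:3]`

`CC(=O)c1ccc([C:7](=O)[O:3]/[CH:2]=[CH:5]\[C:9](C)=[O:6])cc1>>CC(=O)c1ccc([C:7](=O)[O:6]/[C:9](C)=[CH:5]\[CH:2]=[O:3])cc1`

As drawn, from left to right, either reaction is a 1,5-shift of an acyl group between the two oxygens of an enol ester of a 1,3-dicarbonyl compound.

One group separates the two structures: the group on the acyl carbon C7. In the isopropyl member that group is isopropyl, and in the 4-acetylphenyl member it is a benzene ring with an acetyl group para to the ring carbon bound to C7. The rest of the two molecules is the same. Each reactant is an enol ester. The acyl carbon C7 is bound to O3, O3 is bound to the alkene carbon C2, and C2 is double-bonded to C5. C5 carries the ketone carbon C9, which bears a methyl group and the carbonyl oxygen O6. In both members O6-C7 forms and O3-C7 breaks, which moves the acyl group from O3 to O6. Along the chain, C2-O3 rises to a double bond, C5-C2 drops to a single bond, C9-C5 rises to a double bond and O6-C9 drops to a single bond. The changed group sits directly on C7, the atom that gains the bond to O6 and loses the bond to O3. Each product is again an enol ester, an isomer of its reactant: C2 is now an aldehyde carbon with O3 as its carbonyl oxygen, and the acyl group sits on O6, attached to the methyl-bearing carbon C9.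

The barriers are given in electronic energy, all of them at B3LYP-D3(BJ)/def2-SVP; at 1.0 kcal/mol or less a gap counts as too close to call; for either member a barrier is the height above the reactant at its lowest located minimum; no structure is optimised anew in the solvent model: the geometries are the gas-phase ones.

The isopropyl member comes to a barrier of 13.6 kcal/mol in the gas phase, the 4-acetylphenyl member to one of 18.9 kcal/mol; the isopropyl member's is the lower by 5.3 kcal/mol.

In a conductor-like polarizable continuum model of acetonitrile one finds a barrier of 15.1 kcal/mol for the isopropyl member and of 18.4 kcal/mol for the 4-acetylphenyl member, a gap of 3.3 kcal/mol with the isopropyl member as the lower.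

The isopropyl member's barrier moves by +1.5 kcal/mol from the gas phase to the conductor-like model of acetonitrile, the 4-acetylphenyl member's by -0.5 kcal/mol; with its sign, as the 4-acetylphenyl member's barrier less the isopropyl member's, the gap reads +5.3 kcal/mol and then +3.3 kcal/mol: a move of 2.0 kcal/mol.

Across 311 counted pairs of 235 reactions in this class, the median size of a barrier's move is 0.5 kcal/mol, that of a gap's move 0.3 kcal/mol; 0.8 kcal/mol or less is the move of eight gaps in ten; the order that is called in the gas phase, in 175 pairs, stands in the conductor-like model of acetonitrile in 149, is turned round in none and is too close to call in 26; this pair is one of those counted.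

Turning to a further pair of the class, the gap in the gas phase carries over to the conductor-like model of acetonitrile as it is, within 0.8 kcal/mol in eight cases of ten; a barrier by itself moves by 0.5 kcal/mol in the median, more than a gap (0.3 kcal/mol) but less than twice as far; these numbers are on the change of medium alone, not on how true the continuum model is.

Here the gap moves by 2.0 kcal/mol, which is beyond the allowance of 0.8 kcal/mol; and the order stands: the lower barrier is the isopropyl member's in the gas phase and in the conductor-like model of acetonitrile.

How often such an estimate holds was counted on some computed cases of the class; for further cases it may hold less often.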